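`[H]/N=[C:4](/N)[C:6](=O)/[C:1](N)=[N:8]/C`

The carbonyl carbon C6 is bonded to two carbons, C4 and C1, and each of these bears an amino group and a carbon-nitrogen double bond: `[H]/N=[C:4](/N)[C:6](=O)/[C:1](N)=[N:8]/C>>[H]/N=[C:4](/N)[N:8](C)[C:1](N)=[C:6]=O`. This step is classed by the bonds that change in it: a carbon-nitrogen bond forms, a carbon-carbon bond breaks, a carbon-carbon single bond becomes a double bond and a carbon-nitrogen double bond becomes a single bond; the other members are steps that start from one molecule, taken from a public data set and computed anew, that share this pattern. The class takes in which changing bonds share an atom and leaves out all else in a structure; in size the members go up to 10 non-hydrogen atoms. The reactant is an open-chain ketone flanked by two amidine units. At C4 the doubly bonded nitrogen carries hydrogen; at C1 the doubly bonded atom is N8, which carries a methyl group. Four atoms take part in the bond changes: C4, C6, C1 and N8. Along the chain of the reactant, N8 stands three bonds away from C4. C4-N8 forms, joining the amidine carbon C4 to the methyl-bearing nitrogen. C6-C4 breaks. C6-C1 rises to a double bond, and C1-N8 drops to a single bond. At the saddle point the reacting atoms form a ring of four atoms. The product is a ketene, whose carbon C6 now bears two double bonds, one to oxygen and one to C1. N8 now bears three carbons, and C4 bears three nitrogens, a guanidine centre. B3LYP-D3(BJ)/def2-SVP, gas phase, for energies, geometries and harmonic frequencies alike; in this class one molecule passes through the saddle point, and both barriers count from the minimum at the reactant end of the path. No vibration is ever at rest; what all of them keep at absolute zero is the zero-point energy, and its change enters the barrier. For this step the calculation gives 62.9 kcal/mol in electronic energy and 61.1 kcal/mol with zero-point energy: its correction is -1.8 kcal/mol. Over 281 counted steps of the class: a median correction of -2.1 kcal/mol, -3.2 kcal/mol to -1.4 kcal/mol for four in five; this step's correction lies inside that range. With only the electronic barrier of a further step in hand: take off 2.1 kcal/mol, keep 1.1 kcal/mol as margin; at least four of five counted steps lay inside. 62.9 kcal/mol less 2.1 kcal/mol leaves 60.8 kcal/mol; computed: 61.1 kcal/mol; the gap, 0.3 kcal/mol, lies inside the margin.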